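How high is the barrier for this step on palladium? The drawing sets it out: `[Pd:5]<-1([c:1]2cc(NC(/C=C/c3ccc(O)c(O)c3)=O)cc(Cl)c2O)(<-[P:4](C)(C)C)(<-[CH2:3]=[CH2:2]1)[Br:6]>>[Pd:5]<-12(<-[cH]3c(cc(c([c:1]13[CH2:2][CH2:3]2)O)Cl)NC(/C=C/c1ccc(c(c1)O)O)=O)([Br:6])<-[P:4](C)(C)C`. The step is the shift of an aryl carbon from palladium to a bound alkene. The ring on C1 bears a hydroxyl group on the carbon next to C1, a chlorine atom and an amide group, whose chain leads through an alkene to a ring with two hydroxyl groups. The ligands on Pd5 at the start include trimethylphosphine and bromide. OrbMol v2 (a neural network potential) provided the energies and structures. As drawn, C1-C2 forms, Pd5-C2 breaks, C3-C2 drops from a double to a single bond, Pd5-C3 turns from a dative into a single bond and Pd5-C1 loosens. At the start C1 stands across Pd5 from Br6, at the end C3 from P4; forms with the ligands rearranged were left out.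

The forecaster saw the drawing, the kind of step, the method and a note on the starting form, and no number. The forecaster reasoned that the alkene had already paid for much of its usual rotation, which argued for a slightly lower barrier. The forecaster judged that a neutral complex offered a less electrophilic metal and a less activated alkene, and that this pointed to a moderate climb instead of a very easy one. The bromide was judged to leave Pd5-C1 short and strong, while the phosphine was taken to loosen the hold on the alkene and ease the slip of C2 away from the metal. The aryl group seemed a ready migrant, its pi system able to bridge the metal and C2 at the saddle, with the hydroxyl group adding slight crowding and some electron donation and the distant amide and chlorine counting for little. The forecaster weighed the carbon-carbon sigma bond and the metal-alkyl bond at C3 against the bonds given up, and looked for moderate exothermicity. The saddle point was pictured as fairly typical, with Pd5-C1 stretched only slightly.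

C1-C2 is 2.73 Å at the start, 1.92 Å in the transition state and 1.52 Å at the end. Pd5-C1 is 2.02 Å at the start and 2.12 Å in the transition structure. At the start Pd5-C2 is 2.36 Å, at the saddle point 2.36 Å, at the end 2.71 Å. C3-C2 is 1.35 Å at the start, 1.43 Å at the transition state and 1.52 Å at the end. Pd5-C3 is 2.07 Å at the saddle and 2.03 Å at the end. At the transition state Pd5-P4 is 2.33 Å; it is 2.26 Å at the start and 2.41 Å at the end. At the transition state Pd5-Br6 is 2.47 Å; it is 2.53 Å at the start and 2.45 Å at the end. The angle P4-Pd5-Br6 moves from 87° at the start to 89° at the saddle point and to 88° at the end. The ring that moved stays on Pd5 at the end, side-on through C1 and its neighbour. OrbMol v2 was fitted to ωB97M-V/def2-TZVPD, and a small network taught at this level on like steps corrected the electronic energies. At the start the alkene already lies in the plane of the other ligands, and the cost of turning it from an upright form is not counted. Energies are gas-phase electronic energy, measured from the starting form, unless said otherwise. The step takes a climb of 17.7 kcal/mol in electronic energy to the saddle point. One initial conformer stands behind the barrier. The same saddle point carries a barrier that comes to 19.1 kcal/mol in free energy (298 K, one atmosphere, low modes after Grimme). Thermal terms come from the uncorrected potential. Counted from the start, the final form is 1.9 kcal/mol lower in electronic energy. In free energy at 298 K the end lies at -0.7 kcal/mol against the start. The calculation lists 19.6 kcal/mol in electronic energy for the reverse step. Just this step of the cycle was calculated. For the barrier in electronic energy the forecast was 16.0 kcal/mol, 1.7 kcal/mol too low. On end minus start in electronic energy the forecaster offered -11.0 kcal/mol, which is 9.1 kcal/mol too low. On C1-C2 in the transition structure the forecaster offered 2.02 Å, which is 0.10 Å too long. On Pd5-C1 at the saddle point the forecaster offered 2.10 Å, which is 0.02 Å too short.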